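In `[CH2:3]=[CH:8][CH2:7][O:11][c:4]1[cH:10][cH:2][cH:1]c(-c2ccncc2)c1` the ether oxygen O11 joins ring carbon C4 to C7, the methylene end of an allyl group, and C7 is linked through C8 to the terminal alkene carbon C3. Next to C4 stands ring carbon C10, which bears a hydrogen, and a pyridyl group sits on the ring carbon opposite C10. The step as drawn is `c1cc(-c2c[c:4]([O:11][CH2:7][CH:8]=[CH2:3])[cH:10][cH:2][cH:1]2)ccn1>>C1=C(c2ccncc2)[CH:1]=[CH:2][C@@H:10]([CH2:3][CH:8]=[CH2:7])[C:4]1=[O:11]`. As drawn, from left to right, this step is a Claisen-type [3,3]-sigmatropic rearrangement of an allyl vinyl or allyl aryl ether, sulfide or amine. C10-C3 forms and O11-C7 breaks. C4-O11 rises to a double bond, C7-C8 gains double-bond character, and C8-C3 drops to a single bond. The transition state of this path has a boat shape, and its ring holds the six atoms O11, C4, C10, C3, C8 and C7.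

The forecaster judged that the pyridyl group should matter little for the order of the bond changes. The forecaster reasoned that O11 should be the best site for negative character as its bond to C7 lengthens. The forecaster concluded that O11-C7 should change before C10-C3 along the path. It reasoned that the product should lie above the reactant in energy, which should push the transition state past the midpoint. The transition state was thus expected to be late. The forecaster judged that the boat shape should add to the barrier. It expected one stage through one transition state, with no intermediate.

Now the path itself. For its energies, unless the sentence names something else, read every energy as electronic energy at B3LYP-D3(BJ)/def2-SVP in the gas phase and every barrier as measured from the minimum at the reactant end of the path. The bond orders are of Wiberg's kind, in the IAO basis. Where does the transition state lie? 52% of the stretch of the path in which the bonds change lies before the transition state. The bonds to watch there are C10-C3 and O11-C7: the point at 52% of the stretch of the path in which the bonds change has an electronic energy at B3LYP-D3(BJ)/def2-SVP in the gas phase of 37.9 kcal/mol above the minimum at the reactant end of the path, with 2.26 Å for C10-C3 (bond order 0.35), 2.21 Å for O11-C7 (0.25). The transition state carries a barrier of 44.8 kcal/mol in electronic energy above the minimum at the reactant end of the path at ωB97M-V/def2-TZVP//B3LYP-D3(BJ)/def2-SVP in the gas phase. The path itself has a barrier of 37.9 kcal/mol in electronic energy above the minimum at the reactant end of the path at B3LYP-D3(BJ)/def2-SVP in the gas phase. The blind forecast of 37.0 kcal/mol for the barrier in electronic energy above the minimum at the reactant end of the path at B3LYP-D3(BJ)/def2-SVP in the gas phase lies 0.9 kcal/mol under the calculated value and counts as a hit. For the balance of the two bonds at the saddle point, the blind forecast that the transition state would be late does not hold: at the transition state the two forming and breaking bonds stand, on average, at 55% of their change in bond order; under 40% counts as early and over 60% as late, so it is central; the per cent of the stretch measures something else, the place on the way.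

Do C10-C3 and O11-C7 change together or one after the other? The blind forecast that O11-C7 would change before C10-C3 along the path holds: along the path O11-C7 changes before C10-C3. In numbers, O11-C7 has made half of its change by 35% of the stretch of the path in which the bonds change, and C10-C3 has made half of its change by 62% of that stretch. The blind forecast that the path would run in one stage holds: along the path the bonds change in one stage.

Next come the same two bonds, C10-C3 and O11-C7: the point at 98% of the stretch of the path in which the bonds change has an electronic energy at B3LYP-D3(BJ)/def2-SVP in the gas phase of 22.6 kcal/mol above the minimum at the reactant end of the path, with 1.64 Å for C10-C3 (bond order 0.88), 2.60 Å for O11-C7 (0.02). The point at 98% of that stretch is not the path's end: its energy stands 10.7 kcal/mol above the minimum at the product end of the path. The step has a reaction energy of 11.9 kcal/mol in electronic energy between the minima at the two ends of the path at B3LYP-D3(BJ)/def2-SVP in the gas phase.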